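`C[C:6]1=[C:3](c2c(F)c(F)c(F)c(F)c2F)[CH2:2][C:7](=O)[O:5][CH2:8]1`

A methyl group stands on C6 and a pentafluorophenyl group on C3, the two ends of the ring double bond, in the reaction `C[C:6]1=[C:3](c2c(F)c(F)c(F)c(F)c2F)[CH2:2][C:7](=O)[O:5][CH2:8]1>>C[C:6]([C:3](c1c(F)c(F)c(F)c(F)c1F)=[CH2:2])=[CH2:8].O=[C:7]=[O:5]`. As drawn, from left to right, this step is a retro-hetero-Diels-Alder loss of carbon dioxide from a 3,6-dihydro-2-pyranone to a diene.

What does the reactant hold? It is a six-membered ring of five carbons and one oxygen. Read round the ring, C6 is double-bonded to C3, C3 is joined to the methylene carbon C2, C2 to the carbonyl carbon C7, C7 to the ring oxygen O5, O5 to the methylene carbon C8, and C8 back to C6. C7 and O5 belong to the ester group, and C7 also bears the carbonyl oxygen outside the ring. The aryl group bears five fluorine atoms, one on each carbon other than the carbon joined to C3. C2 and C8 each bear two hydrogens; C3 and C6 bear none.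

Which bonds break? Two ring bonds break: C2-C7, between a methylene carbon and the carbonyl carbon, and C8-O5, between the other methylene carbon and the ester oxygen. Each of these bonds ends at the ester unit, so the ring comes apart into two molecules. No bond forms between atoms that were apart in the reactant: every link of the products already stands in it.

Which bonds change order? Four do. C2-C3 rises to a double bond, C6-C8 rises to a double bond, and O5-C7 rises to a double bond. C3-C6 drops to a single bond.

What is new in the products? The diene has two new double bonds, with C2 and C8 as its methylene ends, and C3 and C6 keep their aryl and methyl groups. C7 now bears two double bonds to oxygen, one of them to O5, as the carbon of carbon dioxide.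

Both barriers count from the reactant at its lowest located minimum, at B3LYP-D3(BJ)/def2-SVP, with geometries and harmonic frequencies of that level, as an ideal gas at 298.15 K and 1 atm; in this class one molecule passes through the saddle point. The Gibbs free energy of activation is the electronic barrier plus the changes in zero-point energy and thermal enthalpy, plus the entropy term, which is minus the temperature times the change in entropy. 42.8 kcal/mol in electronic energy, 40.4 kcal/mol in free energy: a correction of -2.4 kcal/mol. In the 491 reactions counted for this class the median correction is -2.2 kcal/mol, four in five from -2.9 kcal/mol to -1.4 kcal/mol; here it lies inside that range. Among these reactions a correction of -2.2 kcal/mol brought the electronic barrier to the one in free energy, within a margin of 0.8 kcal/mol, in at least four cases in five. For this reaction the median correction gives 40.6 kcal/mol, the computed barrier 40.4 kcal/mol: a gap of 0.2 kcal/mol, inside the margin.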